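`C[C:4]1=[C:8](N)O[CH:3]=[N:1]C1`

Student: If I keep the structures of this ring closure and only change the level of theory, how much does its barrier move?

Tutor: Begin with the ring of four atoms in which the bonds change at the saddle point: C8, C4, N1 and C3. In the reactant `C[C:4]1=[C:8](N)O[CH:3]=[N:1]C1` these four atoms belong to a six-membered ring. C4 carries a methyl group and is drawn with a double bond to C8, which carries the amino group and is joined to the ring oxygen. C3 sits between that oxygen and N1, and it is drawn with a double bond to N1. A methylene group links N1 back to C4.

Now read the product `C[C:4]12C[N:1]1[CH:3]1O[C:8]12N`. C8-C3 forms, and C4-N1 forms. C8-C4 drops to a single bond, and C3-N1 drops to a single bond. Two double bonds are thus traded for two single bonds across the ring, and the product is a cage of small rings that share atoms.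

Two questions are open. How high is the climb to this saddle point? And how does the number move when the energy is taken again at another level?

An energy needs a convention: the level is B3LYP-D3(BJ)/def2-SVP in the gas phase and the energies are given in electronic energy, unless something else is named; a barrier is counted from the minimum at the reactant end of the path. The saddle point and the minima on both sides were optimised at that level, and every other level is a single point on those structures.

For the climb, the calculation gives this result: keeping the structures of the saddle point and of the minima on both sides as B3LYP-D3(BJ)/def2-SVP gave them, the barrier in electronic energy above the minimum at the reactant end of the path in the gas phase is 94.8 kcal/mol at B3LYP-D3(BJ)/def2-SVP, 94.2 kcal/mol at B3LYP/def2-SVP, 93.6 kcal/mol at M06-2X/def2-TZVP and 91.8 kcal/mol at ωB97M-V/def2-TZVP.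

The reaction energy has a paragraph of its own. At the level of the geometries the calculation gives a reaction energy of 62.3 kcal/mol in electronic energy between the minima at the two ends of the path at B3LYP-D3(BJ)/def2-SVP in the gas phase. The next level gives a reaction energy of 61.5 kcal/mol in electronic energy between the minima at the two ends of the path at B3LYP/def2-SVP//B3LYP-D3(BJ)/def2-SVP in the gas phase. Then comes a reaction energy of 53.3 kcal/mol in electronic energy between the minima at the two ends of the path at M06-2X/def2-TZVP//B3LYP-D3(BJ)/def2-SVP in the gas phase. The final entry is a reaction energy of 53.3 kcal/mol in electronic energy between the minima at the two ends of the path at ωB97M-V/def2-TZVP//B3LYP-D3(BJ)/def2-SVP in the gas phase.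

Now to your question, the shifts of the climb, in the same order of levels. According to the calculation, going from B3LYP-D3(BJ)/def2-SVP to B3LYP/def2-SVP//B3LYP-D3(BJ)/def2-SVP, in electronic energy in the gas phase, moves the barrier, counted from the minimum at the reactant end of the path, by 0.6 kcal/mol, which counts as about the same. Next, going from B3LYP-D3(BJ)/def2-SVP to M06-2X/def2-TZVP//B3LYP-D3(BJ)/def2-SVP, in electronic energy in the gas phase, lowers the barrier, counted from the minimum at the reactant end of the path, by 1.2 kcal/mol. Finally, going from B3LYP-D3(BJ)/def2-SVP to ωB97M-V/def2-TZVP//B3LYP-D3(BJ)/def2-SVP, in electronic energy in the gas phase, lowers the barrier, counted from the minimum at the reactant end of the path, by 2.9 kcal/mol.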